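Notes for later, on one nitrone step. Start at the reactant end: two separate partners, with no bond between them. The step as drawn: `CC/[CH:4]=[N+:3](/C)[O-:5].O=C1OC[CH:8]=[CH:7]1>>CC[C@H:4]1[N:3](C)[O:5][C@H:7]2C(=O)OC[C@@H:8]12`.

As drawn, from left to right, this step is a 1,3-dipolar cycloaddition of a nitrone to an alkene.

Left partner first. C4 carries the ethyl group and a double bond to N3. N3 carries the methyl group and the formal plus charge. O5 is bonded to N3 and carries the formal minus charge. So C4, N3 and O5 make a chain of three atoms, with C4 and O5 at its two ends.

Right partner: a five-membered ring holding the double bond C8-C7. C7 is joined to the carbonyl carbon of the ester group. C8 is joined to the ring's methylene group, whose other bond goes to the ring oxygen.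

Now the right side of the arrow. Two bonds form: C4-C8 and O5-C7. C4, N3, O5, C7 and C8 are then linked in a new five-membered ring, and this ring shares C8-C7 with the old one. C4-N3 drops to a single bond, and C8-C7 drops to a single bond. The ethyl group stays on C4, the methyl group stays on N3, and the product as drawn has no formal charges on N3 and O5.

For everything from here on, what follows is electronic energy at B3LYP-D3(BJ)/def2-SVP in the gas phase, with each barrier counted from the complex of the two partners, wherever nothing else is named. The bond orders are of Wiberg's kind, in the IAO basis.

Where do C4 and C8, and O5 and C7, stand near the start of the stretch in which the bonds change? Once 2% of the stretch of the path in which the bonds change lies behind, the electronic energy at B3LYP-D3(BJ)/def2-SVP in the gas phase has come to 5.0 kcal/mol above the complex of the two partners; C4-C8 measures 2.74 Å (bond order 0.06), O5-C7 measures 2.55 Å (0.06).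

How high is the climb to the transition state? It comes out as a barrier of 16.3 kcal/mol in electronic energy above the complex of the two partners at B3LYP-D3(BJ)/def2-SVP in the gas phase. Right beside it stands a barrier of 20.3 kcal/mol in electronic energy above the complex of the two partners at ωB97M-V/def2-TZVP//B3LYP-D3(BJ)/def2-SVP in the gas phase.

Where does the transition state lie on the path? The transition state lies at 52% of the stretch of the path in which the bonds change.

How far have the two forming bonds come at that point? At the transition state the two forming bonds stand, on average, at 42% of their change in bond order; under 40% counts as early and over 60% as late, so it is central; the per cent of the stretch measures something else, the place on the way.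

At the transition state, the reacting atoms C4, N3, O5, C7 and C8 form a ring of five atoms, and the arrangement is exo: the ring that holds C8 and C7 points away from N3. Along the path the bonds change in one stage.

Now C4-C8 and O5-C7 once more: once 73% of the stretch of the path in which the bonds change lies behind, the electronic energy at B3LYP-D3(BJ)/def2-SVP in the gas phase has come to 9.0 kcal/mol above the complex of the two partners; C4-C8 measures 1.82 Å (bond order 0.77), O5-C7 measures 1.91 Å (0.60).

The path goes on beyond the point at 73% of that stretch: the energy there is still 24.2 kcal/mol above the minimum at the product end of the path. For the whole step the calculation gives a -15.2 kcal/mol reaction energy in electronic energy between the minima at the two ends of the path at B3LYP-D3(BJ)/def2-SVP in the gas phase.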